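`C[Si:1](C)(C)[C:9](c1cccc(C#N)c1)=[O:7]>>C[Si:1](C)(C)[O:7][C:9]c1cccc(C#N)c1`

`CC(C)[C:9](=[O:7])[Si:1](C)(C)C>>CC(C)[C:9][O:7][Si:1](C)(C)C`

Taken from left to right as drawn, each of the two reactions is a 1,2-shift of silicon from carbon to oxygen in an acylsilane.

The single change between the two structures is the group on C9: a 3-cyanophenyl ring in the 3-cyanophenyl member, an isopropyl group in the isopropyl member. On the left-hand side of each reaction stands the acylsilane, in which C9 carries O7 as a carbonyl oxygen, the trimethylsilyl group through Si1, and the varied group. On the right-hand side stands a carbene: C9 has two bonds, one to O7 and one to the varied group, and O7 links C9 to Si1. In both members the right-hand side has the new bond Si1-O7, which the left-hand side lacks, and Si1-C9 is lost. C9-O7 is a double bond on the left-hand side and a single bond on the right-hand side. The varied group stands on C9 on both sides, directly on an atom whose bonds change. In the 3-cyanophenyl member a ring carbon is bonded to C9, and the cyano group stands further off, at the meta position of that ring. In the isopropyl member the central carbon of the group is bonded to C9, and its two methyl groups stand one bond further off.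

Which member has the lower, that is the more negative, reaction energy is said only for differences above 1.0 kcal/mol; reactants and products keep the structures optimised at B3LYP-D3(BJ)/def2-SVP, where their harmonic frequencies are computed as well; a reaction energy is, for both members, the difference between the reactant and the product, each at its lowest located minimum, left-hand side subtracted from right-hand side; the four reaction energies are computed at B3LYP-D3(BJ)/def2-SVP for the gas phase; each free energy is that of ideal gases at 1 atm and 298.15 K.

Taken in electronic energy, the reaction energy is 28.0 kcal/mol in the 3-cyanophenyl member's case and 30.8 kcal/mol in the isopropyl member's; the 3-cyanophenyl member's reaction energy is the lower of the two, by 2.8 kcal/mol.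

The reaction energies in free energy are 26.9 kcal/mol (the 3-cyanophenyl member) and 29.1 kcal/mol (the isopropyl member); the two differ by 2.2 kcal/mol, with the 3-cyanophenyl member the lower.

The difference, the isopropyl member's reaction energy less the 3-cyanophenyl member's, is what a formal exchange would cost or give: the isopropyl member's reaction forwards together with the 3-cyanophenyl member's backwards.

On going from electronic energy to free energy the reaction energy of the 3-cyanophenyl member shifts by -1.1 kcal/mol, the one of the isopropyl member by -1.7 kcal/mol; the difference between the two changes by 0.6 kcal/mol, from +2.8 kcal/mol to +2.2 kcal/mol.

From 80 reactions of this class 98 pairs were formed and counted: one reaction energy shifts by 0.8 kcal/mol and a pair's difference by 0.4 kcal/mol (median sizes); in eight pairs out of ten the difference changes by 0.6 kcal/mol at most; 47 pairs can be ranked in electronic energy, and in free energy the ranking is unchanged in 41, reversed in none and lost, as too close, in 6; this pair was itself counted for the class.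

For one more pair from the class, take the difference in free energy to be its value in electronic energy: within 0.6 kcal/mol of that value eight times out of ten; of the 47 ranked pairs the ranking survives in 41; for a single reaction energy the median shift is 0.8 kcal/mol: at least twice a difference's 0.4 kcal/mol; what is measured is the change of the kind of energy, not the error of the harmonic treatment.

Held against that rule, this pair's difference changes by 0.6 kcal/mol, within the rule's 0.6 kcal/mol; and the 3-cyanophenyl member keeps the lower reaction energy from electronic energy to free energy.

How often such an estimate holds was counted on some computed cases of the class; for further cases it may hold less often.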